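Look at the two reactants as drawn before you think about any energy. The methyl member is `C=[CH:5]/[C:3](N)=[C:6](/C)[CH:1]=O`, and the hydrogen member is `C=[CH:5]/[C:3](N)=[CH:6]\[CH:1]=O`. In each, C3 bears the amino group and the vinyl carbon C5, while C6 bears the formyl carbon C1. What has to happen? The whole step for the methyl member is `C=[CH:5]/[C:3](N)=[C:6](/C)[CH:1]=O>>C[C:6]#[C:3]N.C=[CH:5][CH:1]=O`. C1-C5 forms, C3-C5 breaks, and the bond from C6 to C1 breaks. The four reacting atoms make a ring of four at the transition state, and the products are an aminoalkyne and the unsaturated aldehyde `C=CC=O`.

Where does the one change sit? On C6 itself, an atom that gives up its bond to C1 and is an alkyne carbon in the product `CC#CN`.

What would you expect from the structures alone? The forecaster reasoned that C6 would be short of electron density where the formyl carbon departs, and that a methyl group should donate into such a centre better than a hydrogen. It thought the methyl group would also stabilise the partly made triple bond. The forecaster argued that the methyl reactant should be less comfortable around C6, and that this discomfort would ease as C6 straightens toward a linear carbon. The forecaster judged that the stabilisation a methyl group would give the reactant's double bond should weigh less than these two effects. One would therefore expect the methyl group to help.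

Now you need energies, and a convention for them: barriers are counted from the reactant as the data set optimised it on its own; unless something else is named they are given in electronic energy, in the gas phase, at B3LYP-D3/TZVP. The energies are the RGD1 data set's own, at B3LYP-D3/TZVP; the set assigned each saddle point to its reaction with a trained classifier and reports no path followed from any of them at a DFT level; bond orders and charges are ours, at B3LYP-D3(BJ)/def2-SVP on the data set's geometries. On which member has the advantage: the blind forecast that the methyl member would have the lower barrier holds: the barrier in electronic energy at B3LYP-D3/TZVP in the gas phase (above the reactant as the data set optimised it on its own) for the methyl member, 94.4 kcal/mol, is lower than that for the hydrogen member, 99.1 kcal/mol. How wide is the gap? The calculation gives that the barrier in electronic energy at B3LYP-D3/TZVP in the gas phase (above the reactant as the data set optimised it on its own) of the methyl member lies 4.7 kcal/mol below that of the hydrogen member. On the size of that gap: the blind forecast of 2.0 kcal/mol for the gap by which the methyl member would lie below the other, both barriers taken in electronic energy at B3LYP-D3/TZVP in the gas phase (above the reactant as the data set optimised it on its own), came out 2.7 kcal/mol too small.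

Next, set the two saddle points side by side. A word on terms: by bond order is meant the Wiberg bond order in the IAO basis, at B3LYP-D3(BJ)/def2-SVP on the data set's geometries. The methyl group stands on C6. The bond to ask about is the one from C6 to C1, and the calculation finds that the share of its change in bond order that C1-C6 has made at the transition state of the hydrogen member, 22%, and the share of its change in bond order that C6-C1 has made at the transition state of the methyl member, 22%, are about the same. Its length is the next thing to check: C1-C6 at the transition state of the hydrogen member, 1.56 Å, and C6-C1 at the transition state of the methyl member, 1.55 Å, are about the same. What about the bond that C3 gives up? For it, the share of its change in bond order that C3-C5 has made at the transition state of the hydrogen member, 71%, and that at the transition state of the methyl member, 70%, are about the same, and C3-C5 at the transition state of the hydrogen member, 2.11 Å, and that bond at the transition state of the methyl member, 2.09 Å, are about the same. For the new bond, the share of its change in bond order that C1-C5 has made at the transition state of the hydrogen member, 67%, and that at the transition state of the methyl member, 67%, are about the same, and C1-C5 at the transition state of the hydrogen member, 1.70 Å, and that bond at the transition state of the methyl member, 1.69 Å, are about the same.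

Within each member, how do the bonds compare? In the methyl case C3-C5 is further along than C6-C1 at the transition state of the methyl member, and at the transition state of the methyl member, C6-C1 is less advanced than C1-C5. In the hydrogen case at the transition state of the hydrogen member, C1-C6 is less advanced than C3-C5, and C1-C5 is further along than C1-C6 at the transition state of the hydrogen member. On the position of the saddle point, the transition state is central in both members.

What remains is the product side, where the calculation gives that the reaction energy in electronic energy at B3LYP-D3/TZVP in the gas phase (between the molecules of the two sides, each as the data set optimised it on its own) for the methyl member, 48.1 kcal/mol, is lower than that for the hydrogen member, 50.0 kcal/mol.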